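The step as drawn: `[C@@H](C)(c1c(ccc(F)c1Cl)Cl)Oc1c[nH]c(c(C(N(c2cn(C3CCNCC3)n[c:1]2)C[CH:8]=[CH2:2])=O)c1)=O>>Clc1c(c(ccc1F)Cl)[C@@H](C)Oc1c[nH]c(=O)c(c1)C(N1C[CH:8][CH2:2][c:1]2nn(cc21)C1CCNCC1)=O`. C1 is a ring carbon of the pyrazole; it carries the unpaired electron and no hydrogen. One neighbour of C1 is a ring nitrogen, and the other is the ring carbon that bears the amide nitrogen. That amide nitrogen also bears the allyl group, whose methylene end is C2. C8 is the inner alkene carbon, with one hydrogen, joined through a further methylene group to the amide nitrogen. The amide carbonyl sits on the pyridone ring with its ether side chain, and the piperidine ring sits on the second pyrazole nitrogen. Read left to right, the step is a six-membered ring closure by an aryl radical on an allyl group.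

Setting the two sides against each other, C2-C1 is the one new bond, and nothing breaks as drawn. C2-C8 falls to a single bond, and in the product the unpaired electron stands on C8. How close have C2 and C1 come at the saddle point, and how much has the alkene bond stretched there? The calculation returns C2-C1 at 2.31 Å in the transition structure, next to C2-C8 measuring 1.35 Å at the saddle point. For comparison, the alkene bond appears with C2-C8 measuring 1.32 Å at the reactant end. The closed ring carries a C2-C1 distance of 1.50 Å at the end of the path and C2-C8 measuring 1.49 Å at the product end of the path.

What does it cost to reach that transition state, and where does the step finish? For the energies, the measure is gas-phase free energy (Grimme's treatment of low modes, 1 atm and 298 K), from the path's first minimum. The source of both energies and geometries is OrbMol v2, a neural network potential. The climb comes out as a 6.6 kcal/mol barrier. Across the whole step, the calculation returns a -38.6 kcal/mol reaction energy from the first minimum to the last. The path began from a single starting conformer. The potential aims to copy ωB97M-V with def2-TZVPD.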